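The forecaster's first thought on seeing the two structures was that the ketene's central carbon would be the place where things begin. Before we follow that, let us get the drawing straight on the board. Partner A is `CS[CH:2]=[C:3]=O`, which bears C2 and C3, and partner B is `C[C:1]1=[CH:6]C1`, which bears C1 and C6. The reaction as drawn is `CS[CH:2]=[C:3]=O.C[C:1]1=[CH:6]C1>>CS[C@@H:2]1[C:3](=O)[C@H:6]2C[C@@:1]12C`. C2 carries the methylthio group and a hydrogen, C3 carries the oxygen. In the three-membered ring C1 bears the methyl group and C6 bears a hydrogen. The new bond C2-C1 forms and the new bond C3-C6 forms, so a four-membered ring closes onto the three-membered one, and we end at `CS[C@@H]1C(=O)[C@H]2C[C@]21C`.

Now the reasoning from the structures alone. The forecaster reasoned that the oxygen pulls density away from C3, so that C3 should act as the electrophilic site. It reasoned that C6 is the exposed end of the ring's double bond, and it expected the contact of C3 with C6 to come first and to be short at the saddle point. For the other bond the forecaster argued that the sulfur lone pair feeds density toward C2 and should make that carbon slow to engage. It thought that C1 would carry the developing positive character, supported by its methyl group. The C2-C1 contact was therefore expected to remain long at the saddle point. On the energy, the forecaster judged that the ring's double bond should be unusually reactive toward a ketene and that its methyl group would add nucleophilicity, so it expected a low climb from the complex. The forecaster reasoned that the second bond would have scarcely started and that the energy release would still lie ahead, so the saddle point should come early on the path.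

We turn to the optimised saddle point, and we start with the contact at the carbonyl carbon. There the geometry has a C3-C6 distance of 1.93 Å at the transition state. The forecast of 1.98 Å for C3-C6 is 0.05 Å longer than the calculated value and counts as a hit. At the end of the path the same pair of atoms shows a C3-C6 distance of 1.49 Å at the product end of the path.

Next we look across the ring that is closing. The calculation places a C2-C1 distance of 2.85 Å at the transition state. On this distance, the forecast of 2.65 Å for C2-C1 is 0.20 Å shorter than the calculated value. Once the ring is closed we find a C2-C1 distance of 1.55 Å at the product end of the path.

Lengths are one measure, and we want a second one for how far each bond has come. A word on definitions: by bond order is meant the Wiberg bond order in the IAO basis, by charge the IAO charge, at B3LYP-D3(BJ)/def2-SVP. With that settled, C3-C6 stands at 40% of its change in bond order at the transition state, and C2-C1 stands at 12% of its change in bond order. For the pair as a whole, the two forming bonds have made 26% of their change in bond order on average. The two bonds that were double in the partners are worth a glance as well: the saddle point shows a bond order of 1.50 for C2-C3 and a bond order of 1.44 for C6-C1. What does this say about where the saddle point sits on the path? The blind forecast that the transition state would be early holds: the transition state is early.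

We can also ask which way the electrons move between the two molecules. In the computed populations partner A has taken up 0.20 e of charge at the transition state.

That leaves the height of the climb. Our convention for the board: the level is ωB97X-D/def2-TZVP//B3LYP-D3(BJ)/def2-SVP in the gas phase and the energies are given in electronic energy, unless something else is named; a barrier is counted from the complex of the two partners. The end of the path is reached with a reaction energy in electronic energy between the minima at the two ends of the path at ωB97X-D/def2-TZVP//B3LYP-D3(BJ)/def2-SVP in the gas phase that comes to -48.0 kcal/mol. For the climb itself the computation yields a barrier of 18.9 kcal/mol in electronic energy above the complex of the two partners at ωB97X-D/def2-TZVP//B3LYP-D3(BJ)/def2-SVP in the gas phase. Set against that number, the blind forecast of 13.0 kcal/mol for the barrier in electronic energy above the complex of the two partners at ωB97X-D/def2-TZVP//B3LYP-D3(BJ)/def2-SVP in the gas phase lies 5.9 kcal/mol under the calculated value.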